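`CC[C:1]#[N+:4][CH2-:5].CC(C)[C:8]#[CH:9]>>CC[C:1]1=[N:4][CH2:5][CH:9]=[C:8]1C(C)C`

`CC[C:1]#[N+:4][CH2-:5].c1csc([C:8]#[CH:9])c1>>CC[C:1]1=[N:4][CH2:5][CH:9]=[C:8]1c1cccs1`

The two reactions drawn here belong to one class: read from left to right, each is a 1,3-dipolar cycloaddition of a nitrile ylide to an alkyne.

The same nitrile ylide enters both reactions, and the same atoms of it react. Its chain runs from C1, which carries an ethyl group, through N4, with a formal positive charge, to C5, a methylene carbon with a formal negative charge. As drawn, C1 and N4 are joined by a triple bond. The partner in each reaction is a terminal alkyne: C9 bears a hydrogen and C8 bears the substituent. Two bonds form, C1-C8 and C5-C9, and none breaks. C8-C9, a triple bond in the alkyne, is drawn as a double bond in the product. The one group that differs sits on C8, an atom that gains a bond: the isopropyl member has an isopropyl group there, the 2-thienyl member a 2-thienyl group. The 2-thienyl group is a five-membered ring of four carbons and one sulfur, attached through a carbon next to sulfur. Each product is a five-membered ring of four carbons and one nitrogen. In it, C1 keeps the ethyl group and is doubly bonded to N4, C5 is a methylene carbon, and C9 bears a hydrogen; the varied group stays on C8.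

No lower barrier is named where the two lie within 1.0 kcal/mol; one set of geometries, from the gas phase, serves both media; both members' barriers are counted from the separated molecules; electronic energy and the level B3LYP-D3(BJ)/def2-SVP apply to every barrier here. The barriers in the gas phase are 5.8 kcal/mol for the isopropyl member and 3.9 kcal/mol for the 2-thienyl member: the two lie 1.9 kcal/mol apart, and the 2-thienyl member has the lower barrier. In a conductor-like polarizable continuum model of acetonitrile the calculation gives 7.5 kcal/mol for the isopropyl member and 5.7 kcal/mol for the 2-thienyl member: the 2-thienyl member has the lower barrier, by 1.8 kcal/mol. The barriers move by +1.7 kcal/mol for the isopropyl member and by +1.8 kcal/mol for the 2-thienyl member between the gas phase and the conductor-like model of acetonitrile; the gap, the 2-thienyl member's barrier less the isopropyl member's, goes from -1.9 kcal/mol to -1.8 kcal/mol: a move of 0.1 kcal/mol. For the 242 pairs counted in this class, which 245 reactions make up, the median size of a barrier's move is 1.8 kcal/mol, that of a gap's move 0.4 kcal/mol; 0.8 kcal/mol or less is the move of eight gaps in ten; 167 of the pairs have a gap that is called in the gas phase: in the conductor-like model of acetonitrile the order is kept in 154 of these, turned round in none and too close to call in 13; this pair is among those counted. With a further pair of the class in view, the gap in the conductor-like model of acetonitrile is usually found within 0.8 kcal/mol of the gap in the gas phase; a barrier by itself moves by 1.8 kcal/mol in the median, at least twice as far as a gap (0.4 kcal/mol); these numbers are on the change of medium alone, not on how true the continuum model is. The gap of this pair moves by 0.1 kcal/mol, which lies within the 0.8 kcal/mol that covers eight cases of ten; the pair's order holds: the 2-thienyl member has the lower barrier in the gas phase and in the conductor-like model of acetonitrile.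

How often such an estimate holds was counted on some computed cases of the class; for further cases it may hold less often.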